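The question is how high the barrier of this step is, how long the changing bonds are at the saddle point, and what its transition state looks like. The forecaster could see the structures, the bonds that change, the level and the medium, and it could see no number of the calculation.

The step drawn here, read from left to right, is a transfer of two hydrogens from an amine borane to a carbonyl group.

Partner A is `[BH3-:8][NH3+:3]`, which bears N3, H3, H8 and B8, and partner B is `C[C:9](=[O:1])c1ccoc1`, which bears O1 and C9.

In partner A, B8 and N3 each carry three hydrogens, with H8 among those on B8 and H3 among those on N3. B8 bears a formal negative charge and N3 a formal positive one. Partner B is a ketone: C9 carries a methyl group, a furan ring and a double bond to O1. As drawn, H3-N3 and B8-H8 break while H3-O1 and H8-C9 form, and C9-O1 drops to a single bond. B8-N3 gains double-bond character as partner A loses the two hydrogens.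

The forecaster reasoned that the furan ring and the methyl group would lower the electrophilicity of C9 and raise the barrier slightly. It reasoned that the ring would also stabilise the partial charge developing at C9 in the transition state, and that this would partly compensate. The forecaster concluded that the net effect on the barrier should be slight. It guessed one figure for the barrier. The forecaster pictured a ring-like transition state with bond breaking and bond forming roughly balanced. It concluded that this transition state would be central overall. It expected B8-H8 to be stretched and H3-O1 to stand at the same length.

Now the energies. Unless something else is named, an energy here is an electronic energy at ωB97M-V/def2-TZVP on geometries from B3LYP-D3(BJ)/def2-SVP in the gas phase, and a barrier is counted from the separated molecules. Over the whole step the calculation gives a -17.1 kcal/mol reaction energy in electronic energy between the separate, relaxed molecules of the two sides at ωB97M-V/def2-TZVP//B3LYP-D3(BJ)/def2-SVP in the gas phase. Reaching the saddle point costs distortion of both partners, and the 24.9 kcal/mol of electronic energy to distort partner A, the 16.3 kcal/mol of electronic energy to distort partner B and the electronic interaction energy of -37.5 kcal/mol between them add up to the barrier of 3.7 kcal/mol in electronic energy above the separated molecules at B3LYP-D3(BJ)/def2-SVP in the gas phase. The electronic distortion energy of partner B at B3LYP-D3(BJ)/def2-SVP in the gas phase, 16.3 kcal/mol, is smaller than that of partner A, 24.9 kcal/mol.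

Now the barrier itself. The calculation arrives at a 9.1 kcal/mol barrier in electronic energy above the separated molecules at ωB97M-V/def2-TZVP//B3LYP-D3(BJ)/def2-SVP in the gas phase. The blind forecast of 26.0 kcal/mol for the barrier in electronic energy above the separated molecules at ωB97M-V/def2-TZVP//B3LYP-D3(BJ)/def2-SVP in the gas phase lies 16.9 kcal/mol over the calculated value.

The geometry comes next. The optimised structure of the saddle point has H3-O1 measuring 1.29 Å at the transition state, to set beside H3-O1 measuring 0.97 Å at the product end of the path. The blind forecast of 1.40 Å for H3-O1 at the transition state is 0.11 Å longer than the calculated value. The bond that H8 leaves starts with B8-H8 measuring 1.23 Å at the reactant end of the path and reaches B8-H8 measuring 1.36 Å at the transition state. The forecast of 1.40 Å for B8-H8 is 0.04 Å longer than the calculated value and counts as a hit. The two remaining bonds complete the geometry, with H3-N3 measuring 1.19 Å and H8-C9 measuring 1.42 Å.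

What does the bonding look like at this point? By bond order is meant the Wiberg bond order in the IAO basis, by charge the IAO charge, at B3LYP-D3(BJ)/def2-SVP. The bond order of H3-N3 at the transition state, 0.54, and that of B8-H8, 0.53, are about the same, and the bond order of H3-O1 at the transition state, 0.35, and that of H8-C9, 0.40, are about the same. The other two bonds on the list show a C9-O1 bond order of 1.31 at the transition state and a B8-N3 bond order of 0.93. Charge moves between the partners: partner A has given up 0.23 e of charge at the transition state, and partner B has taken up 0.23 e of charge at the transition state. H8 itself carries a charge of -0.05 e on H8 at the reactant end of the path, and then a charge of 0.04 e on H8 at the transition state.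

How far has each bond come? At the transition state, H3-O1 and H3-N3 are about equally far along, and at the transition state, B8-H8 and H8-C9 are about equally far along. Along the path the bonds change in one stage. On average the four forming and breaking bonds stand at 40% of their change in bond order at the transition state. The blind forecast that the transition state would be central holds: the saddle point is central.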